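`[H]/N=C/[C:4](N)=[C:6](/[OH:9])[C:3](N)=O`

C3-C4 has to be made and C6-C3 has to be broken in `[H]/N=C/[C:4](N)=[C:6](/[OH:9])[C:3](N)=O>>[H]/N=C/[C:4](N)([C:3](N)=O)/[C-:6]=[O+:9]/[H]`. The class of this step gathers steps that start from one molecule, drawn from a public data set and recomputed at one level, in each of which, as here, a carbon-carbon bond forms, a carbon-carbon bond breaks, a carbon-oxygen single bond becomes a double bond and a carbon-carbon double bond becomes a single bond. Membership goes by the changing bonds and by which of them share an atom, not by what else the molecule bears; the largest member has 10 non-hydrogen atoms.

The reactant is an acyclic enol in which C4 and C6 are joined by the drawn double bond. C4 bears an amino group and an imine carbon, whose nitrogen carries a hydrogen. C6 bears the hydroxyl oxygen O9 and the carbon C3. C3 is the carbonyl carbon of a primary amide, with its own amino group and a doubly bonded oxygen. C6 lies between C3 and C4 in the chain, and the amide unit is bound to C6 in the reactant and to C4 in the product. C6-O9 rises to a double bond, and C6-C4 drops to a single bond. At the saddle point, C3, C4 and C6 form a three-membered ring, with O9 outside it. In the product, C4 is a saturated carbon bearing four groups: the amino group, the imine carbon, the amide carbon C3 and C6. C6 has two bonded neighbours, C4 and O9, and carries a formal negative charge. O9, bonded to its hydrogen and doubly to C6, carries a formal positive charge.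

One level throughout, B3LYP-D3(BJ)/def2-SVP, gas phase, geometries and harmonic frequencies included; in this class one molecule passes through the saddle point; each barrier is taken from the minimum at the reactant end of the path. The energy that vibrations keep at absolute zero, the zero-point energy, differs between starting point and saddle point: that difference is added to the electronic barrier. For this step the calculation gives 67.0 kcal/mol in electronic energy and 65.9 kcal/mol with zero-point energy: its correction is -1.1 kcal/mol. 65 of this class's steps give a median correction of -1.9 kcal/mol; their middle four fifths span -2.5 kcal/mol to -1.4 kcal/mol; the step told here lies over that range. With only the electronic barrier of a further step in hand: take off 1.9 kcal/mol, keep 0.6 kcal/mol as margin; at least four of five counted steps lay inside. What the median correction gives here, 65.1 kcal/mol, misses the computed 65.9 kcal/mol by 0.8 kcal/mol: outside the margin.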